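In `N#CC[CH:9]=[CH2:7].C[C:10](=[O:3])[O:1][OH:8]>>N#CC[C@@H:9]1[CH2:7][O:8]1.C[C:10]([OH:3])=[O:1]`, C7-O8, C9-O8 and H8-O3 form, and O8-H8 and O8-O1 break. As drawn, from left to right, this step is an epoxidation of an alkene by a peracid (the Prilezhaev reaction).

The alkene `[CH2:7]=[CH:9]CC#N` has its carbon-carbon double bond between C9 and C7. C7 is a methylene end and bears two hydrogens. C9 bears one hydrogen and a cyanomethyl group, whose methylene carbon links C9 to the cyano group. No bond of the cyanomethyl group stands among those that change. The peracid `C[C:10](=[O:3])[O:1][OH:8]` has a methyl group on C10, a double bond from C10 to O3 and a single bond from C10 to O1. O1 is bonded to O8, and O8 bears H8. Each side of the reaction holds two neutral molecules, and no formal charge appears in any of the four structures.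

O8 is the atom that passes from the peracid to the alkene: it parts from O1 and from H8, and it bonds to both C7 and C9. C7-C9 drops to a single bond. H8 passes from O8 to O3, the carbonyl oxygen of the peracid. C10-O3 drops to a single bond, and O1-C10 rises to a double bond. The two oxygens on C10 thereby exchange their roles, with O3 now the hydroxyl oxygen and O1 the carbonyl oxygen of `CC(=O)O`. New in `N#CC[C@@H:9]1[CH2:7][O:8]1` is a three-membered ring of C7, C9 and O8, in which C9 still bears its hydrogen and cyanomethyl group and is drawn with a defined configuration.

Both barriers are electronic energies in the gas phase, counted from the separated molecules, on geometries from B3LYP-D3(BJ)/def2-SVP. At B3LYP-D3(BJ)/def2-SVP this step's barrier is 15.6 kcal/mol, at ωB97M-V/def2-TZVP 26.9 kcal/mol: a move by +11.3 kcal/mol. That move has a median of +12.4 kcal/mol in its class (149 steps computed alike) and runs from +10.9 kcal/mol to +13.4 kcal/mol in eight of ten: this step lies inside that span. Add the class's median to a barrier at B3LYP-D3(BJ)/def2-SVP: in eight of ten or more of these steps the sum lay within 1.5 kcal/mol of the barrier at ωB97M-V/def2-TZVP; on a next step of the class allow for as much. This step's own sum, 28.0 kcal/mol, misses its barrier at ωB97M-V/def2-TZVP by 1.1 kcal/mol: within the allowance.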